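The bonds to be made and broken stand in the drawn reaction `C[Si](C)(C)C[N:6]=[N+:2]=[N-:4].FC[C:1]#[CH:5]>>C[Si](C)(C)C[n:6]1[n:2][n:4][cH:5][c:1]1CF`: N6-C1 and N4-C5 are new on the product side, and no pair of atoms joined on the left is parted on the right. As drawn, from left to right, this step is a 1,3-dipolar cycloaddition of an azide to an alkyne. The azide `C[Si](C)(C)C[N:6]=[N+:2]=[N-:4]` holds a chain of three nitrogen atoms, N6, N2 and N4. The central N2 bears the formal positive charge and the terminal N4 the formal negative one. N6, at the other end of the chain, carries a methylene group, and that methylene carbon is bonded to a silicon atom with three methyl groups. The alkyne `[CH:5]#[C:1]CF` has the triple bond C1-C5: the terminal carbon C5 bears one hydrogen, and the internal carbon C1 bears a fluoromethyl group. The product `C[Si](C)(C)C[n:6]1[n:2][n:4][cH:5][c:1]1CF` is a triazole without formal charges, a ring of five atoms in the sequence N6, N2, N4, C5, C1, closed by the two new bonds. In this ring N6 has three neighbours: N2, C1 and the methylene carbon. C1 also has three neighbours: N6, C5 and the fluoromethyl carbon. A reaction energy is the difference between the separate, relaxed molecules of the two sides; only the level of the energy changes: the geometries are those of B3LYP-D3(BJ)/def2-SVP; electronic energies in the gas phase are used throughout. This step's reaction energy reads -81.0 kcal/mol at B3LYP-D3(BJ)/def2-SVP and -71.1 kcal/mol at B3LYP-D3(BJ)/def2-TZVP: the reaction energy shifts by +9.9 kcal/mol. In this class, with 427 steps counted, the shift has a median of +8.2 kcal/mol, eight of ten from +7.1 kcal/mol to +9.3 kcal/mol; among those counted, this step lies over that span. For a further step in this class, its reaction energy at B3LYP-D3(BJ)/def2-SVP plus 8.2 kcal/mol stands for the one at B3LYP-D3(BJ)/def2-TZVP, usually to within 1.1 kcal/mol (how far the span above reaches from its median); the margin tells how well the one level can stand in for the other in this class, not how accurate either is. Worked on this step, -81.0 kcal/mol plus 8.2 kcal/mol makes -72.8 kcal/mol; the value computed at B3LYP-D3(BJ)/def2-TZVP is -71.1 kcal/mol, a gap of 1.7 kcal/mol, outside the margin.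

How often such an estimate holds was counted on some computed cases of the class; for further cases it may hold less often.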